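Which groups sit on the reacting atoms? The 3-methoxyphenyl member is `COc1cccc([S@@:1](=[O:3])[S:9][CH:7](C)C)c1`, and the 2-chlorophenyl member is `C[CH:7](C)[S:9][S@@:1](c1ccccc1Cl)=[O:3]`. In both, S1 carries O3, S9 and an aryl ring, and S9 carries C7, the central carbon of an isopropyl group, with H7 on it. The one change is the aryl group on S1, an atom that loses a bond. One ring has a methoxy group meta to the ring carbon on S1, and the other has a chlorine ortho to that carbon.

Which bonds change? Drawn for the 3-methoxyphenyl member, the reaction is `COc1cccc([S@@:1](=[O:3])[S:9][CH:7](C)C)c1>>COc1cccc([S:1][OH:3])c1.C[C:7](C)=[S:9]`. The labels are those of the 2-chlorophenyl member too. H7-O3 forms, and H7-C7 and S9-S1 break. C7-S9 rises to a double bond, and S1-O3 drops to a single bond. At the transition state the reacting atoms form a ring of five atoms.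

What might the ring do to these atoms? The forecaster reasoned that a more basic O3 would take up H7 more readily. It expected a more electron-rich S1 to tolerate the partial charge that would develop on the departure of S9. The chlorine ortho to the attachment should pull on S1 and O3 by induction. The methoxy group in its meta position should leave the ring close to an unsubstituted phenyl. The forecaster concluded that the 3-methoxyphenyl member would have the lower barrier, and it guessed a size for the gap.

What follows is electronic energy at ωB97M-V/def2-TZVP on geometries from B3LYP-D3(BJ)/def2-SVP in the gas phase, with each barrier counted from the reactant at its lowest located minimum, wherever nothing else is named. The blind forecast that the 3-methoxyphenyl member would have the lower barrier does not hold: the barrier in electronic energy above the reactant at its lowest located minimum at ωB97M-V/def2-TZVP//B3LYP-D3(BJ)/def2-SVP in the gas phase for the 3-methoxyphenyl member, 30.5 kcal/mol, is higher than that for the 2-chlorophenyl member, 28.3 kcal/mol. On the size of the gap, the blind forecast of 1.5 kcal/mol for the gap by which the 3-methoxyphenyl member would lie below the other, both barriers taken in electronic energy above the reactant at its lowest located minimum at ωB97M-V/def2-TZVP//B3LYP-D3(BJ)/def2-SVP in the gas phase, came out 3.7 kcal/mol too large. Between the two members, the barrier in electronic energy above the reactant at its lowest located minimum at ωB97M-V/def2-TZVP//B3LYP-D3(BJ)/def2-SVP in the gas phase of the 3-methoxyphenyl member lies 2.2 kcal/mol above that of the 2-chlorophenyl member.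

How far has each bond come at the two transition states? By bond order is meant the Wiberg bond order in the IAO basis, at B3LYP-D3(BJ)/def2-SVP. The change sits on S1. The bond to ask about next is S9-S1, with H7-O3 and H7-C7 beside it. At the transition state of the 3-methoxyphenyl member, H7-O3, H7-C7 and S9-S1 are about equally far along. Turning to the chlorine-bearing ring, H7-O3, H7-C7 and S9-S1 are about equally far along at the transition state of the 2-chlorophenyl member.

How do the two saddle points compare in their geometry? Set side by side, the two members are about the same in the H7-O3 distance, the H7-C7 distance, the S9-S1 distance, the mean share of their change in bond order that the three forming and breaking bonds have made and the synchronicity, all at the transition state. As for the place on the path, the transition state is central in both members.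

Where does the step end? Each side of the reaction is taken here as its separate molecules, and the reaction energy in electronic energy between the separate, relaxed molecules of the two sides at ωB97M-V/def2-TZVP//B3LYP-D3(BJ)/def2-SVP in the gas phase for the 3-methoxyphenyl member, 17.3 kcal/mol, is higher than that for the 2-chlorophenyl member, 14.9 kcal/mol.

One pair of barriers remains, from the method that supplied the geometries: the barrier in electronic energy above the reactant at its lowest located minimum at B3LYP-D3(BJ)/def2-SVP in the gas phase for the 2-chlorophenyl member, 16.4 kcal/mol, is lower than that for the 3-methoxyphenyl member, 18.1 kcal/mol.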